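Notes to self, one saddle point at three levels. The step: `C/[N+:8]([O-:6])=[CH:1]/c1cccs1.[CH2:4]=[CH2:9]>>C[N:8]1[O:6][CH2:9][CH2:4][C@@H:1]1c1cccs1`.

Start with the left side. C1 carries one hydrogen and a thiophene ring, and it is double-bonded to N8. N8 carries a methyl group and O6, with a formal positive charge on N8 and a formal negative charge on O6. The other molecule is plain ethene: C4 and C9 are methylene ends with no substituent on either.

Now the right side. Two bonds form, C1-C4 and O6-C9. C1-N8 drops to a single bond, and C4-C9 drops to a single bond. The formal charges are gone. The drawn product is a five-membered ring with nitrogen and oxygen next to each other, and the methyl group and the thiophene ring are both still there.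

As drawn, from left to right, this step is a 1,3-dipolar cycloaddition of a nitrone to an alkene.

The saddle point and the minima on both sides were optimised at B3LYP-D3(BJ)/def2-SVP. Every other level here is a single point on those geometries. So what is open? How far does the barrier of this step differ from level to level, and how high is it at each? How far does the energy of the whole step differ?

What follows is electronic energy at B3LYP-D3(BJ)/def2-SVP in the gas phase, with each barrier counted from the complex of the two partners, wherever nothing else is named.

Take the basis set first: in electronic energy in the gas phase, the change from B3LYP-D3(BJ)/def2-SVP to B3LYP-D3(BJ)/def2-TZVP//B3LYP-D3(BJ)/def2-SVP raises the barrier, counted from the complex of the two partners, by 3.0 kcal/mol. Next, a different functional on the same basis set: in electronic energy in the gas phase, the change from B3LYP-D3(BJ)/def2-SVP to PBE0-D3(BJ)/def2-SVP//B3LYP-D3(BJ)/def2-SVP lowers the barrier, counted from the complex of the two partners, by 2.2 kcal/mol.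

How high is the saddle point itself, then? Keeping the structures of the saddle point and of the minima on both sides as B3LYP-D3(BJ)/def2-SVP gave them, the barrier in electronic energy above the complex of the two partners in the gas phase is 18.8 kcal/mol at B3LYP-D3(BJ)/def2-SVP, 21.8 kcal/mol at B3LYP-D3(BJ)/def2-TZVP and 16.6 kcal/mol at PBE0-D3(BJ)/def2-SVP.

And the step as a whole, from the complex to the ring? The calculation has a reaction energy of -14.2 kcal/mol between the minima at the two ends of the path, in electronic energy at B3LYP-D3(BJ)/def2-SVP in the gas phase. Next comes a reaction energy of -9.8 kcal/mol between the minima at the two ends of the path, in electronic energy at B3LYP-D3(BJ)/def2-TZVP//B3LYP-D3(BJ)/def2-SVP in the gas phase. Then comes a reaction energy of -22.3 kcal/mol between the minima at the two ends of the path, in electronic energy at PBE0-D3(BJ)/def2-SVP//B3LYP-D3(BJ)/def2-SVP in the gas phase. Outside that comparison, ωB97M-V/def2-TZVP, which benchmarks usually find more accurate, gives this step a barrier of 20.6 kcal/mol and a reaction energy of -22.4 kcal/mol on the same geometries.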